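Bonds to make in `CC(=O)[CH:4]=[N+:1]=[N-:3].C/[N:2]=[CH:9]/CC(F)F>>CC(=O)[C@H:4]1[N:1]=[N:3][N:2](C)[C@H:9]1CC(F)F`: C4-C9 forms, N3-N2 forms, and nothing has to break outright. As drawn, from left to right, this step is a 1,3-dipolar cycloaddition of a diazo compound to an imine.

Left side to begin with. The diazo compound `CC(=O)[CH:4]=[N+:1]=[N-:3]` is a chain of C4, N1 and N3, with a formal plus charge on N1 and a formal minus charge on N3. C4 carries one hydrogen and an acetyl group, whose carbonyl carbon is bonded directly to C4. The imine `C/[N:2]=[CH:9]/CC(F)F` has a methyl group on N2 and, on C9, one hydrogen and a methylene group that ends in a carbon bearing two fluorines; as drawn, the methyl and the methylene stand trans across the double bond between N2 and C9.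

Right side: `CC(=O)[C@H:4]1[N:1]=[N:3][N:2](C)[C@H:9]1CC(F)F` is one neutral five-membered ring, a triazoline, running C4, N1, N3, N2, C9 and back to C4. C4-N1 drops to a single bond, and C9-N2 drops to a single bond. The formal charges on N1 and N3 are gone, and those two nitrogens are joined by a double bond in the ring. C4 and C9 are both stereocentres as drawn, each with one hydrogen, and the substituents stand outside the ring: the acetyl group on C4, the fluorinated chain on C9.

By reaction energy is meant the difference between the separate, relaxed molecules of the two sides; only the level of the energy changes: the geometries are those of B3LYP-D3(BJ)/def2-SVP; the energies are electronic, in the gas phase. This step's reaction energy reads -15.3 kcal/mol at M06-2X/def2-TZVP and -19.1 kcal/mol at ωB97M-V/def2-TZVP; that is a shift of -3.8 kcal/mol. Among the 68 steps counted for this class, the median shift is -3.7 kcal/mol, with eight of ten between -4.2 kcal/mol and -2.9 kcal/mol; among those counted, this step lies inside that span. On a further step of the class, take 3.7 kcal/mol off its reaction energy at M06-2X/def2-TZVP to estimate the one at ωB97M-V/def2-TZVP, give or take 0.8 kcal/mol, that span's farthest reach from its median; the margin is on the shift between the two levels alone, not on how accurate either level is. Worked on this step, -15.3 kcal/mol less 3.7 kcal/mol makes -19.0 kcal/mol; the calculation at ωB97M-V/def2-TZVP has -19.1 kcal/mol; 0.1 kcal/mol apart, inside the margin.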